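The forecaster had no number from the calculation to go on, only the structures, the bonds that change, the level and the medium. The reaction as drawn is `C/[N:4]=[CH:8]\[CH:2]=[CH2:5].[H][H]>>C[NH:4]/[CH:8]=[CH:2]\[CH3:5]`. Here partner A is `[H][H]`, which bears Ha and Hb, and partner B is `[CH2:5]=[CH:2]/[CH:8]=[N:4]\C`, which bears C2, N4, C5 and C8.

Read the drawing as you would at the desk. Ha goes to N4 and Hb goes to C5, at the two ends of the chain. N4-Ha and C5-Hb form and Ha-Hb breaks. N4-C8 drops to a single bond, C5-C2 drops to a single bond, and C8-C2 rises to a double bond. The product keeps the methyl group on N4, and that nitrogen now carries a hydrogen. The reacting atoms make a ring of six atoms at the transition state.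

From these structures the forecaster expected both hydrogens to cross to the ends of the chain in one cyclic transition state. It reasoned that the strong bond of dihydrogen had to stretch before either new bond gained strength, and that this would make the addition costly. The forecaster argued that the imine nitrogen would polarise the transfer and ease the climb. At the saddle point the distance between the two hydrogens should be stretched but unbroken, and the new bond to nitrogen should still be long. The forecaster judged the bonds to be evenly made and broken, so the transition state would be central.

Now the calculation, starting with the bond that has to break. The hydrogen molecule has Ha-Hb at 0.77 Å at the reactant end of the path, and then Ha-Hb at 0.93 Å at the transition state. The forecast of 1.05 Å for Ha-Hb was 0.12 Å too long.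

Next comes the new bond to nitrogen. The product end has N4-Ha at 1.01 Å at the product end of the path, and the optimised saddle point has N4-Ha at 1.51 Å at the transition state. The forecast of 1.45 Å for N4-Ha was 0.06 Å too short, which counts as a hit. At the carbon end of the chain the computed structures have C5-Hb at 1.10 Å at the product end of the path, and then C5-Hb at 1.66 Å at the transition state.

How far have the bonds come at that point? For this question, the bond orders are of Wiberg's kind, in the IAO basis and the charges are IAO charges, at B3LYP-D3(BJ)/def2-SVP. The three bonds to hydrogen show a C5-Hb bond order of 0.33 at the transition state, an N4-Ha bond order of 0.33 and an Ha-Hb bond order of 0.58. In the chain the computed values are an N4-C8 bond order of 1.46, a C8-C2 bond order of 1.43 and a C5-C2 bond order of 1.48. The three forming and breaking bonds have made 37% of their change in bond order on average. The blind forecast that the transition state would be central does not hold: the saddle point is early. At the transition state, N4-Ha and C5-Hb are about equally far along. The saddle point has a single imaginary frequency of 1194i cm-1, and the path runs in one stage.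

That leaves the cost of the step. Unless something else is named, an energy here is an electronic energy at ωB97M-V/def2-TZVP on geometries from B3LYP-D3(BJ)/def2-SVP in the gas phase, and a barrier is counted from the complex of the two partners. The electronic distortion energy of partner B at B3LYP-D3(BJ)/def2-SVP in the gas phase, 38.7 kcal/mol, is larger than that of partner A, 8.0 kcal/mol. Counting from the separated molecules, the 8.0 kcal/mol of electronic energy to distort partner A, the 38.7 kcal/mol of electronic energy to distort partner B and the electronic interaction energy of -7.7 kcal/mol between them add up to the barrier of 39.0 kcal/mol in electronic energy above the separated molecules at B3LYP-D3(BJ)/def2-SVP in the gas phase. For the whole step the calculation gives a -36.9 kcal/mol reaction energy in electronic energy between the minima at the two ends of the path at ωB97M-V/def2-TZVP//B3LYP-D3(BJ)/def2-SVP in the gas phase. The step itself has a barrier in electronic energy above the complex of the two partners at ωB97M-V/def2-TZVP//B3LYP-D3(BJ)/def2-SVP in the gas phase that comes to 42.5 kcal/mol. The blind forecast of 38.0 kcal/mol for the barrier in electronic energy above the complex of the two partners at ωB97M-V/def2-TZVP//B3LYP-D3(BJ)/def2-SVP in the gas phase was 4.5 kcal/mol too low.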